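`C/[N+:4]([CH2-:7])=[CH:9]\C#N.N#CC[CH:5]=[CH2:2]>>C[N:4]1[CH2:7][CH2:2][C@H:5](CC#N)[C@H:9]1C#N`

`C/[N+:4]([CH2-:7])=[CH:9]\C#N.C[CH:5]=[CH2:2]>>C[N:4]1[CH2:7][CH2:2][C@H:5](C)[C@H:9]1C#N`

Taken from left to right as drawn, each of the two reactions is a 1,3-dipolar cycloaddition of an azomethine ylide to an alkene.

One change separates the two: the group on C5 is cyanomethyl in the cyanomethyl member and methyl in the methyl member. The left-hand side of each member holds two molecules, the same azomethine ylide and an alkene. In the ylide, N4 carries a formal positive charge, the methylene carbon C7 carries a formal negative charge, and N4 is double-bonded to C9, the carbon with the cyano group. In the alkene, C5 is double-bonded to the terminal carbon C2. The right-hand side of each member holds one molecule, a five-membered ring of N4, C7, C2, C5 and C9, and the formal charges are gone. Two bonds are new in both members: C9-C5 forms and C7-C2 forms. C5-C2 drops to a single bond, and the carbon-nitrogen double bond of the ylide is a single bond in the ring. The changed group sits directly on C5 on both sides of each member, so it stands on an atom whose bonds change. In the cyanomethyl member, one methylene carbon separates the group's cyano carbon from C5.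

Lower means more negative or less positive, and a lower member is named only where the two differ by more than 1.0 kcal/mol; either member's reaction energy is a difference between the separate, relaxed molecules of the two sides: right-hand side less left-hand side; gas phase and electronic energy are common to the four reaction energies; the four numbers rest on the structures optimised at B3LYP-D3(BJ)/def2-SVP.

At B3LYP/def2-SVP, -51.3 kcal/mol is computed as the reaction energy of the cyanomethyl member, -50.7 kcal/mol as that of the methyl member; the two differ by 0.6 kcal/mol: too close to call.

At B3LYP-D3(BJ)/def2-SVP the cyanomethyl member shows a reaction energy of -58.8 kcal/mol, the methyl member one of -57.7 kcal/mol, so that the cyanomethyl member lies 1.1 kcal/mol lower.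

Subtracting the cyanomethyl member's reaction energy from the methyl member's gives the energy of a formal exchange: the methyl member's reaction forwards, the cyanomethyl member's backwards.

Putting B3LYP-D3(BJ)/def2-SVP in place of B3LYP/def2-SVP shifts the cyanomethyl member's reaction energy by -7.5 kcal/mol and the methyl member's by -7.0 kcal/mol; the difference reads +0.6 kcal/mol at B3LYP/def2-SVP and +1.1 kcal/mol at B3LYP-D3(BJ)/def2-SVP and so changes by 0.5 kcal/mol.

The count for this class covers 381 pairs built from 354 reactions: the median sizes are 7.8 kcal/mol for the shift of a reaction energy and 0.7 kcal/mol for the change of a difference; in eight pairs out of ten the change stays at 1.3 kcal/mol or less; a lower member is named at B3LYP/def2-SVP in 302 pairs; at B3LYP-D3(BJ)/def2-SVP that member stays lower in 269, gives way in 2, and the call is too close in 31; the pairs counted for the class include this pair.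

For one more pair from the class, no correction is applied: the difference at B3LYP/def2-SVP is taken over at B3LYP-D3(BJ)/def2-SVP, and eight times out of ten that misses by 1.3 kcal/mol or less; the ranking is kept in 269 of 302 ranked pairs; a difference changes by 0.7 kcal/mol in the median, a reaction energy on its own shifts by 7.8 kcal/mol: at least twice as much; the 1.3 kcal/mol reflects how the differences scatter, not how accurate either level is.

For this pair the rule is off by 0.5 kcal/mol, a miss within the 1.3 kcal/mol that covers eight pairs in ten; no ranking can be given at B3LYP/def2-SVP; at B3LYP-D3(BJ)/def2-SVP the cyanomethyl member is the lower.

How often such an estimate holds was counted on some computed cases of the class; for further cases it may hold less often.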